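Student: Here is my reaction: `FC(F)(F)[C:8]#[N+:2][O-:3].O=[N+]([O-])[C:4]1=[CH:5]CCCC1>>O=[N+]([O-])[C@:4]12CCCC[C@H:5]1[C:8](C(F)(F)F)=[N:2][O:3]2`. What happens along this step, and what does it cost?

Tutor: Of the two new bonds, which one moves ahead of the other? We can work towards that from the drawing. Partner A is `[O-:3][N+:2]#[C:8]C(F)(F)F`, which bears N2, O3 and C8, and partner B is `O=[N+]([O-])[C:4]1=[CH:5]CCCC1`, which bears C4 and C5. As drawn, from left to right, this step is a 1,3-dipolar cycloaddition of a nitrile oxide to an alkene.

Look at partner A. C8 carries the trifluoromethyl group and is drawn triply bonded to N2, and N2 carries O3, with a formal positive charge on N2 and a formal negative charge on O3. In partner B, C4 and C5 are the two ends of the double bond in a six-membered ring. C4 carries the nitro group, and C5 carries one hydrogen.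

Two bonds form, C8-C5 and O3-C4, so a new ring closes. It holds C8, N2, O3, C4 and C5, five atoms in all. C5-C4 drops to a single bond, and the product shows C8-N2 as a double bond. Do the two new bonds grow at one pace? Does the path stop at an intermediate? Which partner gives electrons?

Start with the geometry of the transition state. The optimised structure has 2.11 Å for C8-C5 and 2.46 Å for O3-C4 at the transition state. Set beside these are a C8-C5 distance of 1.51 Å at the product end of the path and an O3-C4 distance of 1.43 Å.

To say how far each bond has come, we need a scale: the bond orders are of Wiberg's kind, in the IAO basis and the charges are IAO charges, at B3LYP-D3(BJ)/def2-SVP. On that scale, C8-C5 stands at 35% of its change in bond order at the transition state, and O3-C4 stands at 19% of its change in bond order. Along the path O3-C4 lags behind C8-C5.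

Where between the two ends does this point lie? On average the two forming bonds stand at 27% of their change in bond order at the transition state, and the transition state is early. As for an intermediate, the path has a single stage.

And the electrons? Partner B has given up 0.03 e of charge at the transition state, and partner A has taken up 0.03 e of charge at the transition state.

Now the energies: here the level is ωB97M-V/def2-TZVP//B3LYP-D3(BJ)/def2-SVP in the gas phase, energies are told in electronic energy and a barrier is measured from the complex of the two partners, save where something else is named. How high is the climb? The calculation gives a barrier of 17.5 kcal/mol in electronic energy above the complex of the two partners at ωB97M-V/def2-TZVP//B3LYP-D3(BJ)/def2-SVP in the gas phase.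

What does it cost to bend each partner into shape? The electronic distortion energy of partner B at B3LYP-D3(BJ)/def2-SVP in the gas phase, 6.4 kcal/mol, is smaller than that of partner A, 18.1 kcal/mol. Counted from the separated molecules, the 18.1 kcal/mol of electronic energy to distort partner A, the 6.4 kcal/mol of electronic energy to distort partner B and the electronic interaction energy of -17.6 kcal/mol between them add up to the barrier of 6.9 kcal/mol in electronic energy above the separated molecules at B3LYP-D3(BJ)/def2-SVP in the gas phase.

Where does the step end? It ends with a reaction energy that comes to -48.2 kcal/mol in electronic energy between the minima at the two ends of the path at ωB97M-V/def2-TZVP//B3LYP-D3(BJ)/def2-SVP in the gas phase.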